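In the reaction `c1cc([C@@H:5]2[CH:7]=[CH:8][CH2:3][N:9]=[N:6]2)ccn1>>c1cc(/[CH:5]=[CH:7]/[CH:8]=[CH2:3])ccn1.[N:6]#[N:9]`, a pyridine ring sits on C5, attached through the ring carbon opposite its nitrogen, and C3, next to N9, is a methylene carbon. As drawn, from left to right, this step is a retro-Diels-Alder loss of dinitrogen from a 3,6-dihydropyridazine to a diene. The reactant is a six-membered ring that carries the pyridine ring as its one substituent. The ring runs C5, N6, N9, C3, C8, C7, with double bonds at N9-N6 and C7-C8. C5 bears one hydrogen and is a stereocentre, C3 bears two hydrogens, and C7 and C8 bear one each. The product side holds two separate molecules: dinitrogen, made up of N6 and N9, and an open-chain diene with the pyridine ring at C5 and a methylene end at C3. The chain of the diene runs C5, C7, C8, C3, and its C5-C7 double bond is drawn trans. C5-N6 breaks and C3-N9 breaks. In the same step C5-C7 rises to a double bond, C8-C3 rises to a double bond, C7-C8 drops to a single bond, and N9-N6 rises to a triple bond. As drawn, the stereocentre at C5 is gone on the product side. The energies are electronic, in the gas phase; by reaction energy is meant the difference between the separate, relaxed molecules of the two sides; one set of geometries, optimised at B3LYP-D3(BJ)/def2-SVP, serves both levels. The reaction energy of this step is -37.9 kcal/mol at B3LYP-D3(BJ)/def2-SVP, -43.9 kcal/mol at B3LYP-D3(BJ)/def2-TZVP: the reaction energy shifts by -6.0 kcal/mol. Among the 345 steps counted for this class, the same change of level shifts the reaction energy by -6.1 kcal/mol in the median, by -6.6 kcal/mol to -5.5 kcal/mol in eight of ten; among those counted, this step lies inside that span. For a further step of this class, the estimate of the reaction energy at B3LYP-D3(BJ)/def2-TZVP is the value at B3LYP-D3(BJ)/def2-SVP less 6.1 kcal/mol, allowing 0.6 kcal/mol, that span's farthest reach from its median; such a margin covers the move from one level to the other and says nothing of the error left at the second. This step by the rule: -37.9 kcal/mol less 6.1 kcal/mol comes to -44.0 kcal/mol, against -43.9 kcal/mol at B3LYP-D3(BJ)/def2-TZVP, 0.1 kcal/mol away, inside the margin.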